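What stands at the reacting atoms can be read off the reaction as drawn: `CCc1cccc([C:1]#[N+:8][S-:2])c1.N#C[C:7]#[C:9]C#N>>CCc1cccc(-[c:1]2[n:8][s:2][c:9](C#N)[c:7]2C#N)c1`. The step drawn here, read from left to right, is a 1,3-dipolar cycloaddition of a nitrile sulfide to an alkyne.

What stands on the reacting atoms of the nitrile sulfide? C1 carries a benzene ring, and that ring bears an ethyl group meta to C1. From C1 a triple bond runs to N8, which has a formal positive charge. N8 is singly bonded to S2, which has a formal negative charge and bears no further group.

And on the alkyne? This partner is dicyanoacetylene. C7 and C9 are joined by a triple bond, and each of the two carbons bears one cyano group. The alkyne carries no other substituent.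

Which bonds change, and between which atoms? Two bonds form: C1-C7 joins the aryl-bearing carbon of the nitrile sulfide to one alkyne carbon, and S2-C9 joins the sulfur to the other alkyne carbon. No bond breaks. C1-N8 and C7-C9 both remain in place, and each is drawn as a triple bond on the left of the reaction alone: on the right, both are bonds of the new ring.

What is new in the product? It holds a five-membered ring, an isothiazole. Around that ring the atoms run C1, N8, S2, C9, C7. C1 now bears the ethyl-substituted benzene ring, C7 and C9 each still bear their cyano group, and N8 and S2 carry no formal charge and no substituent.

Counted from the complex of the two partners: electronic energies, gas phase, geometries from B3LYP-D3(BJ)/def2-SVP throughout. The barriers here count from the complex to which the two molecules first bind: at B3LYP-D3(BJ)/def2-SVP it lies 9.0 kcal/mol below them, and from them the barrier would read -0.2 kcal/mol, a negative number. One caution: in a basis of this size each partner borrows the other's basis functions once the two are close, which lowers the complex and the transition state by a few kcal/mol against the separated molecules (basis-set superposition).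

-0.4 kcal/mol: by so much this step's barrier moves from B3LYP-D3(BJ)/def2-SVP, 8.8 kcal/mol, to ωB97M-V/def2-TZVP, 8.4 kcal/mol. For that change the class's median is +2.1 kcal/mol over 363 steps computed alike; eight of ten lie between +0.8 kcal/mol and +3.1 kcal/mol; this step lies under the lower end of that span. Add the class's median to a barrier at B3LYP-D3(BJ)/def2-SVP: in eight of ten or more of these steps the sum lay within 1.3 kcal/mol of the barrier at ωB97M-V/def2-TZVP; on a next step of the class allow for as much. For this step the sum is 10.9 kcal/mol and the barrier at ωB97M-V/def2-TZVP 8.4 kcal/mol: 2.5 kcal/mol apart, outside the allowance; without the median added the miss is 0.4 kcal/mol; this step is one of the 363 steps counted.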